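What sits on and next to the reacting atoms of `N#C[C:2]1=[C:6](C#N)[C@@H:8]2[CH:3]=[CH:5][C@@:9]1(Cl)[CH2:11][CH2:7]2>>N#C[c:2]1[c:9](Cl)[cH:5][cH:3][cH:8][c:6]1C#N.[CH2:7]=[CH2:11]`?

The step drawn here, read from left to right, is a retro-Diels-Alder loss of an alkene from a bicyclooctadiene to an arene.

The bridgehead C9 carries a chlorine atom and is bonded to C2, C5 and C11. The bridgehead C8 carries a hydrogen atom and is bonded to C6, C3 and C7. C2 and C6 each carry a cyano group and share a double bond. C3 and C5 each carry a hydrogen atom and share the second double bond of the reactant. C7 and C11 are methylene carbons joined by a single bond.

Which bonds are lost? C9-C11 breaks and C8-C7 breaks, and the two-carbon bridge leaves as `[CH2:7]=[CH2:11]`, in which C7-C11 rises to a double bond.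

What becomes of the six-membered ring of C2, C6, C8, C3, C5 and C9? It is the ring of the arene `N#C[c:6]1[cH:8][cH:3][cH:5][c:9](Cl)[c:2]1C#N`. There C6-C2 and C5-C3, drawn double in the reactant, and C9-C5, C9-C2, C3-C8 and C8-C6, drawn single in the reactant, are ring bonds of the arene.

No structure was relaxed in a solvent model: each such model acts on the gas-phase geometries as they are; the level is B3LYP-D3(BJ)/def2-SVP throughout, and the kind of energy is electronic; each barrier stands above the reactant at its lowest located minimum.

For this step a barrier of 29.9 kcal/mol in the gas phase stands beside one of 29.7 kcal/mol in a conductor-like polarizable continuum model of toluene: a change of -0.2 kcal/mol.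

Looking at all 158 counted steps of this class, this change of medium moves the barrier by -0.4 kcal/mol in the median; -0.6 kcal/mol to -0.1 kcal/mol covers eight of ten steps; this step belongs to those counted and lies within that span.

Should a further step of the class come up, the class's rule gives that step's barrier in the conductor-like model of toluene as the one in the gas phase less 0.4 kcal/mol; the margin that goes with the estimate is 0.3 kcal/mol, the farthest that the span runs from its median; such a margin leaves the continuum model's own error aside; more than half of the median shift is margin here (0.3 kcal/mol of 0.4 kcal/mol): the direction carries to a further step, the size much less so.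

This step's barrier by the rule is 29.9 kcal/mol less 0.4 kcal/mol, which is 29.5 kcal/mol, while the conductor-like model of toluene gives 29.7 kcal/mol; the two lie 0.2 kcal/mol apart, inside the margin; the barrier in the gas phase, left as it is, lies just as far from the value computed in the conductor-like model of toluene, 0.2 kcal/mol.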